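How close can someone get to this step's barrier and transition state from the drawn structures alone?

Let us begin with what the forecaster could see. It could see the two structures, the list of bonds that change, the level of theory and the medium, and it could see no number of the calculation: no energy, no distance, no charge.

The step as drawn is `C[C:4](=O)[CH:3](C)C.NO[CH:2]=[CH2:7]>>C[C:4](=O)[CH2:7][CH:2](ON)[CH:3](C)C`. Partner A is `C[C:4](=O)[CH:3](C)C`, which bears C3 and C4, and partner B is `[CH2:7]=[CH:2]ON`, which bears C2 and C7. Read the labels with care. In partner A, C3 is the isopropyl carbon and C4 the carbonyl carbon, and a single bond joins the two. In partner B, C2 carries the aminooxy group through its oxygen, and C7 is the terminal carbon of the alkene. In the product, C7 stands between C4 and C2, and C2 is bonded to C3. So C3-C4 breaks, C3-C2 forms, C4-C7 forms, and C2-C7 drops to a single bond. The atoms C3, C4, C7 and C2 make up the ring of four atoms at the transition state.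

The forecaster reasoned that the alkene of partner B would insert into the C3-C4 single bond. It thought that this four-center exchange of one sigma bond and one pi bond would have no cyclic stabilization to draw on. The forecaster pictured the old bond stretching while the new bonds were still weak. The forecaster concluded that cleaving an unactivated carbon-carbon single bond in such an array would be costly, and it put a figure on the electronic barrier. For the geometry it expected C3-C4 to be stretched beyond its normal length, and it expected C3-C2 to be still long. The forecaster reasoned that bond breaking and bond making would proceed together, so the transition state should sit near the middle of the path.

Now for the optimised saddle point, taking the bonds one at a time. The bond joining the two partners at the isopropyl carbon shows a C3-C2 distance of 2.49 Å at the transition state, set beside a C3-C2 distance of 1.55 Å at the product end of the path. The blind forecast of 2.20 Å for C3-C2 at the transition state came out 0.29 Å too short. The bond of partner A that breaks begins with a C3-C4 distance of 1.53 Å at the reactant end of the path and reaches a C3-C4 distance of 2.08 Å at the transition state. The forecast of 2.12 Å for C3-C4 came out 0.04 Å too long, which counts as a hit. The remaining forming bond shows a C4-C7 distance of 1.66 Å, set beside a C4-C7 distance of 1.52 Å at the product end of the path.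

How far has each bond come? The charges are IAO charges and the bond orders are of Wiberg's kind, in the IAO basis, at B3LYP-D3(BJ)/def2-SVP. The saddle point has a C3-C2 bond order of 0.18 at the transition state, a C4-C7 bond order of 0.73 and a C3-C4 bond order of 0.50. The alkene bond of partner B shows a C2-C7 bond order of 1.16. Counted as progress, C3-C2 has made 19% of its change in bond order, while C4-C7 has made 75% of its change in bond order. C3-C4 has made 48% of its change in bond order, and the three forming and breaking bonds have made 47% of their change in bond order on average. C4-C7 has come further than the forecaster expected when it pictured the new bonds as still weak. The step has a synchronicity of 0.70 at the transition state. On where the saddle point sits along the path, the blind forecast that the transition state would be central holds: the transition state is central. Within that, along the path C3-C2 lags behind C4-C7, and the path has a single stage.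

What about the electrons? Between the partners, partner A has taken up 0.36 e of charge at the transition state, and partner B has given up 0.36 e of charge at the transition state. Atom by atom, the calculation goes from a charge of -0.13 e on C3 at the reactant end of the path to a charge of -0.22 e on C3 at the transition state. The alkene carbon that carries the oxygen goes from a charge of 0.07 e on C2 at the reactant end of the path to a charge of 0.21 e on C2 at the transition state. Among the frontier orbitals of the separated partners, the gap from the HOMO of partner A to the LUMO of partner B at B3LYP-D3(BJ)/def2-SVP, 7.8 eV, is larger than the gap from the HOMO of partner B to the LUMO of partner A at B3LYP-D3(BJ)/def2-SVP, 5.7 eV.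

That leaves the height of the climb. Unless something else is named, an energy here is an electronic energy at ωB97M-V/def2-TZVP on geometries from B3LYP-D3(BJ)/def2-SVP in the gas phase, and a barrier is counted from the separated molecules. Bending the two partners into their saddle-point shapes comes at a price: the electronic distortion energy of partner A at B3LYP-D3(BJ)/def2-SVP in the gas phase, 63.7 kcal/mol, is larger than that of partner B, 13.7 kcal/mol. For the whole step, the 63.7 kcal/mol of electronic energy to distort partner A, the 13.7 kcal/mol of electronic energy to distort partner B and the electronic interaction energy of -12.7 kcal/mol between them add up to the barrier of 64.7 kcal/mol in electronic energy above the separated molecules at B3LYP-D3(BJ)/def2-SVP in the gas phase. The barrier in electronic energy above the separated molecules in the gas phase, always with the saddle point and the minima on both sides as optimised at B3LYP-D3(BJ)/def2-SVP, comes to 64.7 kcal/mol at B3LYP-D3(BJ)/def2-SVP, 72.8 kcal/mol at M06-2X/def2-TZVP and 72.8 kcal/mol at ωB97M-V/def2-TZVP. The blind forecast of 62.0 kcal/mol for the barrier in electronic energy above the separated molecules at ωB97M-V/def2-TZVP//B3LYP-D3(BJ)/def2-SVP in the gas phase came out 10.8 kcal/mol too low.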